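The question is how high the barrier of this step stands, and how many different numbers one saddle point can carry. The reaction as drawn is `F/[CH:7]=[CH:6]/[CH:9]=[CH2:4].CO/[CH:2]=[CH:5]/C#N>>CO[C@@H:2]1[CH2:4][CH:9]=[CH:6][C@@H:7](F)[C@H:5]1C#N`. Fluorine sits on C7, one end of the diene, and C4 at the other end is a methylene carbon. On the dienophile, a methoxy group sits on C2 and a cyano group on C5. The bonds C4-C2 and C7-C5 form. C9-C6 rises to a double bond. C4-C9 drops to a single bond, as do C6-C7 and C2-C5. The product holds a ring of six carbon atoms.

The step drawn here, read from left to right, is a Diels-Alder reaction.

From these structures one would expect a diene of modest reactivity. The forecaster reasoned that the fluorine would activate weakly through its lone pair and deactivate somewhat by induction. It reasoned that the methoxy group on C2 would partly cancel the activation by the cyano group on C5. It thought that the diene would also have to leave a transoid conformation. These effects should put the barrier slightly above that of a moderately activated reaction. The forecaster expected a strongly exothermic step, with two pi bonds turned into two sigma bonds. The neighbouring substituents on the product ring should trim that energy a little.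

What follows is electronic energy at ωB97M-V/def2-TZVP on geometries from B3LYP-D3(BJ)/def2-SVP in the gas phase, with each barrier counted from the separated molecules, wherever nothing else is named. The calculation finds a 24.4 kcal/mol barrier above the separated molecules, in electronic energy at ωB97M-V/def2-TZVP//B3LYP-D3(BJ)/def2-SVP in the gas phase. The blind forecast of 21.5 kcal/mol for the barrier in electronic energy above the separated molecules at ωB97M-V/def2-TZVP//B3LYP-D3(BJ)/def2-SVP in the gas phase was 2.9 kcal/mol too low.

Zero-point energy comes next, with a 25.5 kcal/mol barrier above the separated molecules, in electronic energy with zero-point energy at ωB97M-V/def2-TZVP//B3LYP-D3(BJ)/def2-SVP in the gas phase. Enthalpy gives a 24.8 kcal/mol barrier above the separated molecules, in enthalpy at ωB97M-V/def2-TZVP//B3LYP-D3(BJ)/def2-SVP in the gas phase. Free energy brings a 38.4 kcal/mol barrier above the separated molecules, in free energy (harmonic, 1 atm) at ωB97M-V/def2-TZVP//B3LYP-D3(BJ)/def2-SVP in the gas phase. Low modes treated after Grimme give a 38.9 kcal/mol barrier above the separated molecules, in free energy (low modes after Grimme, 1 atm) at ωB97M-V/def2-TZVP//B3LYP-D3(BJ)/def2-SVP in the gas phase. The standard state of a free energy for dissolved species takes each species at unit molar concentration, the reference for a reaction mixture in a solvent. On that standard state the harmonic treatment gives a 36.5 kcal/mol barrier above the separated molecules, in free energy (harmonic, 1 M) at ωB97M-V/def2-TZVP//B3LYP-D3(BJ)/def2-SVP in the gas phase, and the treatment after Grimme gives a 37.0 kcal/mol barrier above the separated molecules, in free energy (low modes after Grimme, 1 M) at ωB97M-V/def2-TZVP//B3LYP-D3(BJ)/def2-SVP in the gas phase.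

Now the level of theory. On the geometries optimised at B3LYP-D3(BJ)/def2-SVP, the saddle point's and those of the minima on both sides, the barrier in electronic energy above the separated molecules in the gas phase comes to 18.8 kcal/mol at B3LYP-D3(BJ)/def2-SVP, 21.6 kcal/mol at M06-2X/6-311+G(d,p), 24.5 kcal/mol at ωB97X-D/6-311+G(d,p), 26.1 kcal/mol at ωB97X-D/def2-TZVP and 24.4 kcal/mol at ωB97M-V/def2-TZVP. Taken one at a time, set against B3LYP-D3(BJ)/def2-SVP, M06-2X/6-311+G(d,p)//B3LYP-D3(BJ)/def2-SVP raises the barrier, counted from the separated molecules, by 2.8 kcal/mol; both barriers are in electronic energy in the gas phase. In the same way, set against B3LYP-D3(BJ)/def2-SVP, ωB97X-D/6-311+G(d,p)//B3LYP-D3(BJ)/def2-SVP raises the barrier, counted from the separated molecules, by 5.7 kcal/mol; both barriers are in electronic energy in the gas phase. Third in the series, set against B3LYP-D3(BJ)/def2-SVP, ωB97X-D/def2-TZVP//B3LYP-D3(BJ)/def2-SVP raises the barrier, counted from the separated molecules, by 7.3 kcal/mol; both barriers are in electronic energy in the gas phase.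

Where the step leads comes last. The step has a -40.8 kcal/mol reaction energy between the minima at the two ends of the path, in electronic energy at ωB97M-V/def2-TZVP//B3LYP-D3(BJ)/def2-SVP in the gas phase. It also has a -36.7 kcal/mol reaction energy between the minima at the two ends of the path, in electronic energy at B3LYP-D3(BJ)/def2-SVP in the gas phase. It further has a -40.3 kcal/mol reaction energy between the separate, relaxed molecules of the two sides, in electronic energy at ωB97M-V/def2-TZVP//B3LYP-D3(BJ)/def2-SVP in the gas phase. The blind forecast of -36.0 kcal/mol for the reaction energy in electronic energy between the separate, relaxed molecules of the two sides at ωB97M-V/def2-TZVP//B3LYP-D3(BJ)/def2-SVP in the gas phase was 4.3 kcal/mol too high.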